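Question: for the fragmentation `C[C:8](=O)[CH2:9][CH2:2]C(N)O>>NC(O)[CH:2]=[CH2:9].C[CH:8]=O`, say which bonds change, where the transition state lies on the path, in what sequence the bonds change, and how high the barrier is.

Start from the reactant `C[C:8](=O)[CH2:9][CH2:2]C(N)O` as drawn. C8 is a carbonyl carbon that carries a methyl group and is joined to the methylene carbon C9. C9 is joined to C2, and C2 carries the hydrogen H2 and a saturated carbon with an amino and a hydroxy group. The products are the alkene `[CH2:9]=[CH:2]C(N)O` and the aldehyde `C[CH:8]=O`. Reading one side against the other, C2-H2 breaks, C9-C8 breaks, and C8-H2 forms. C2-C9 rises to a double bond. The hydrogen goes to the carbonyl carbon and leaves the oxygen untouched, so the reacting atoms C2, H2, C8 and C9 close a ring of four atoms at the transition state.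

What would one expect from these structures alone? The forecaster reasoned that a hydrogen forced to bridge two carbons in so small a ring has poor overlap, so that the barrier should be very large. It reasoned that two sigma bonds are given up for one sigma bond and one pi bond, so that the products should lie above the reactant and the transition state should be late. The forecaster pictured electron density draining into the acyl fragment as the carbon-carbon bond lengthens. It therefore expected C9-C8 to change before C2-H2, with the hydrogen moving only once C8 could accept it. Both events were expected to pass through a single saddle in one continuous motion, a path in one stage.

Now follow the computed path. Two conventions come in front of the numbers: barriers are counted from the minimum at the reactant end of the path; unless something else is named they are given in electronic energy, in the gas phase, at B3LYP-D3(BJ)/def2-SVP; and the bond orders are of Wiberg's kind, in the IAO basis.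

Look at the reactant end of the stretch, at the distance from H2 to each of its two carbons and at the link between the carbonyl carbon and the methylene carbon: at 1% of the stretch of the path in which the bonds change the electronic energy at B3LYP-D3(BJ)/def2-SVP in the gas phase is 25.7 kcal/mol above the minimum at the reactant end of the path, with C8-H2 at 1.85 Å (bond order 0.05), C2-H2 at 1.12 Å (0.88), C9-C8 at 1.54 Å (0.95).

The next thing to ask is where the top of the path stands. According to the calculation, the transition state lies at 43% of the stretch of the path in which the bonds change. On the position, the blind forecast that the transition state would be late holds: judged by how far the bond changes have come, the transition state is late.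

Which of the two breaking bonds goes ahead of the other? C2-H2 is half changed at 31% of the stretch of the path in which the bonds change, while C9-C8 is half changed at 54% of that stretch. Concerning the sequence, the blind forecast that C9-C8 would change before C2-H2 along the path does not hold: along the path C2-H2 changes before C9-C8. For the new bond to hydrogen, along the path C8-H2 changes before C9-C8. The blind forecast that the path would run in one stage holds: along the path the bonds change in one stage.

At the product end, look at the same three distances again, now with the aldehyde and the alkene coming apart: at 99% of the stretch of the path in which the bonds change the electronic energy at B3LYP-D3(BJ)/def2-SVP in the gas phase is 45.2 kcal/mol above the minimum at the reactant end of the path, with C8-H2 at 1.12 Å (bond order 0.88), C2-H2 at 2.17 Å (0.01), C9-C8 at 2.32 Å (0.12).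

There remains the height of the climb. The path itself has a barrier in electronic energy above the minimum at the reactant end of the path at B3LYP-D3(BJ)/def2-SVP in the gas phase that comes to 75.7 kcal/mol. Single points on the same geometries yield a barrier in electronic energy above the minimum at the reactant end of the path at ωB97M-V/def2-TZVP//B3LYP-D3(BJ)/def2-SVP in the gas phase that comes to 75.7 kcal/mol. As to the size of the barrier, the blind forecast of 78.0 kcal/mol for the barrier in electronic energy above the minimum at the reactant end of the path at B3LYP-D3(BJ)/def2-SVP in the gas phase was 2.3 kcal/mol too high.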